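Start at the reactant end of the path, with the two molecules as drawn, `[O-:6][N+:3]#[C:7]C(F)(F)F` and `[N:1]#[C:2]C1OCCO1`. The nitrile oxide carries the trifluoromethyl group on C7; a triple bond joins C7 to N3, and N3, with its formal positive charge, is bonded to O6, with its formal negative charge. The cyano compound has a triple bond between C2 and N1, and C2 is bonded to a carbon of a five-membered ring that holds two oxygen atoms. The step as drawn, with labels on the reacting atoms, is `FC(F)(F)[C:7]#[N+:3][O-:6].C1COC([C:2]#[N:1])O1>>FC(F)(F)[c:7]1[n:3][o:6][c:2](C2OCCO2)[n:1]1`.

The step drawn here, read from left to right, is a 1,3-dipolar cycloaddition of a nitrile oxide to a cyano group.

The drawing asks for two new bonds: C7-N1 forms and O6-C2 forms. Between them they close a ring of five atoms, C7, N3, O6, C2 and N1. This ring carries the trifluoromethyl group on C7 and the ring with two oxygen atoms on C2. The drawn product keeps O6 bonded to N3 and N1 bonded to C2.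

Energies and bond orders now enter. Throughout, unless the sentence names something else, read every energy as electronic energy at B3LYP-D3(BJ)/def2-SVP in the gas phase and every barrier as measured from the complex of the two partners. Bond orders are Wiberg bond orders in the IAO basis and charges are IAO charges. Where do C7-N1 and O6-C2 stand at the opening of the stretch in which these bonds change? In the calculation, at 3% of the stretch of the path in which the bonds change, the electronic energy at B3LYP-D3(BJ)/def2-SVP in the gas phase is 10.9 kcal/mol above the complex of the two partners, with C7-N1 at 2.32 Å (bond order 0.08), O6-C2 at 2.57 Å (0.06).

Where does the transition state lie? On the computed path, the transition state lies at 28% of the stretch of the path in which the bonds change. The climb to this saddle point comes out as a 16.1 kcal/mol barrier above the complex of the two partners, in electronic energy at B3LYP-D3(BJ)/def2-SVP in the gas phase. Beside it stands a 17.7 kcal/mol barrier above the complex of the two partners, in electronic energy at ωB97M-V/def2-TZVP//B3LYP-D3(BJ)/def2-SVP in the gas phase.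

How far have the bond changes come at that transition state? Judged by how far the bond changes have come at the transition state, 21% on average (under 40% early, over 60% late), the transition state is early; the per cent of the stretch says where it lies on the way, which is another measure.

Now to C7-N1 and O6-C2 on the way down from the saddle point. Next on the computed path, at 49% of the stretch of the path in which the bonds change, the electronic energy at B3LYP-D3(BJ)/def2-SVP in the gas phase is 7.7 kcal/mol above the complex of the two partners, with C7-N1 at 1.71 Å (bond order 0.71), O6-C2 at 2.13 Å (0.40). At 49% of that stretch the path is not yet at its end: the energy there lies 62.0 kcal/mol above the minimum at the product end of the path. For the step as drawn, the computed result is a reaction energy that comes to -54.3 kcal/mol between the minima at the two ends of the path, in electronic energy at B3LYP-D3(BJ)/def2-SVP in the gas phase.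

Do the two new bonds change in step, or one after the other? Along the path O6-C2 lags behind C7-N1. C7-N1 has made half of its change by 44% of the stretch of the path in which the bonds change, and O6-C2 has made half of its change by 66% of that stretch. Along the path the bonds change in one stage.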